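`NC(=O)/[CH:5]=[CH:4]/[CH2:2][O:3][C:7]#[N:6]`

The ring in which the bonds change is one of six atoms, running N6, C7, O3, C2, C4, C5 and back to N6. Five of its six links are already present in the reactant, `NC(=O)/[CH:5]=[CH:4]/[CH2:2][O:3][C:7]#[N:6]`, a four-carbon chain with a primary amide group at one end and a cyanate group at the other. C5 carries the amide group and one hydrogen, and a double bond joins it to C4, which carries one hydrogen. The amide group and C2 stand trans across that double bond. C2 is a methylene carbon bonded to C4 and to O3; O3 links C2 to C7, and C7 is triply bonded to the terminal nitrogen, N6.

In this one step, N6-C5 forms and O3-C2 breaks. The other four links of the ring change their order in the same step: C7-O3 rises to a double bond, C2-C4 rises to a double bond, C4-C5 drops to a single bond, and N6-C7 drops from a triple to a double bond.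

The product is `NC(=O)[C@@H:5]([N:6]=[C:7]=[O:3])[CH:4]=[CH2:2]`. The atoms N6, C7 and O3 now make up an isocyanate group, with O3 as its terminal atom and N6 as its point of attachment. C4 and C2 make up a vinyl group, with C2 as its methylene end. The amide group stays on C5, and its atoms take no part in the bond changes as drawn. C5, an alkene carbon in the reactant, carries four different groups in the product: the hydrogen, the amide group, the isocyanate group and the vinyl group, and the product is drawn with a defined configuration at this centre. The oxygen-bound end of the three-carbon unit C2, C4, C5 in the reactant is thus the methylene end in the product, and the nitrogen of the migrating group stands on the carbon that bears the amide group.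

46 reactions that we have computed ourselves make up a card of this reaction's class: each, as drawn, a [3,3]-sigmatropic rearrangement of an allylic cyanate or thiocyanate to an isocyanate or isothiocyanate, each with a path that joins its two ends; all of them vary in the (E) group on the end carbon of the allyl part of the cyanate. Energies are electronic energies at ωB97M-V/def2-TZVP//B3LYP-D3(BJ)/def2-SVP in the gas phase; a barrier counts from the minimum at the reactant end of the path. The card's median barrier is 18.0 kcal/mol, and eight of ten of its barriers lie between 13.1 kcal/mol and 19.0 kcal/mol. Tried on its own members, each left out in turn, the median of the others misses the calculated barrier by 1.6 kcal/mol on the mean; 76% of these estimates lie within two kcal/mol. For this reaction the estimate, the median of the other members, is 18.0 kcal/mol. The barrier from the calculation itself is 17.3 kcal/mol. This barrier lies inside the span in which eight of ten of the card's barriers lie. The estimate missed by 0.7 kcal/mol, too high; that is smaller than the card's mean error of 1.6 kcal/mol. At the saddle point, for N6-C5 the card's middle eight tenths run from 2.42 Å to 2.59 Å, the card's estimate is 2.49 Å, the calculated length 2.47 Å; for O3-C2 the card's middle eight tenths run from 2.03 Å to 2.10 Å, the card's estimate is 2.06 Å, the calculated length 2.06 Å. The saddle point is early, judged by how far the bond changes have come.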